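`C[Si:2](C)(C)[N:7]1CC[C:6]1=[O:4]`

Both reactants are four-membered lactams, and in both a trimethylsilyl group sits on the ring nitrogen N7, which is bonded to the carbonyl carbon C6 with its oxygen O4. The hydrogen member starts from `C[Si:2](C)(C)[N:7]1CC[C:6]1=[O:4]`, the methoxymethyl member from `COC[C@@H]1C[N:7]([Si:2](C)(C)C)[C:6]1=[O:4]`. The step moves the silicon Si2 from N7 to O4: Si2-O4 forms, Si2-N7 breaks, N7-C6 rises to a double bond and C6-O4 drops to a single bond.

Where is the one change? It sits on the ring carbon bonded to C6, which carries a methoxymethyl group in one member and a hydrogen in the other. That carbon stands next to a reacting atom, and no bond to it forms or breaks.

What should the group do to the barrier? The forecaster reasoned that the arm would stand too far from the silicon in the reactant to affect it. The forecaster pictured the arm folding its ether oxygen toward the silicon at the transition state. Such a lone-pair contact should stabilise the silicon while it is bonded to both heteroatoms. The forecaster expected the methoxymethyl member to have the lower barrier by a definite gap.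

Barriers are counted from the reactant at its lowest located minimum; unless something else is named they are given in electronic energy, in the gas phase, at ωB97M-V/def2-TZVP//B3LYP-D3(BJ)/def2-SVP. On the order of the two members: the blind forecast that the methoxymethyl member would have the lower barrier does not hold: the barrier in electronic energy above the reactant at its lowest located minimum at ωB97M-V/def2-TZVP//B3LYP-D3(BJ)/def2-SVP in the gas phase for the hydrogen member, 34.9 kcal/mol, is lower than that for the methoxymethyl member, 36.0 kcal/mol. The blind forecast of 2.0 kcal/mol for the gap by which the methoxymethyl member would lie below the other, both barriers taken in electronic energy above the reactant at its lowest located minimum at ωB97M-V/def2-TZVP//B3LYP-D3(BJ)/def2-SVP in the gas phase, came out 3.1 kcal/mol too large. Read from one member to the other, the barrier in electronic energy above the reactant at its lowest located minimum at ωB97M-V/def2-TZVP//B3LYP-D3(BJ)/def2-SVP in the gas phase of the methoxymethyl member lies 1.1 kcal/mol above that of the hydrogen member.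

Now the two transition states. By bond order is meant the Wiberg bond order in the IAO basis, by charge the IAO charge, at B3LYP-D3(BJ)/def2-SVP. The methoxymethyl group stands next to C6, and O4 is the atom on C6 that takes the silicon. The question goes to Si2-O4, then to Si2-N7. Si2-O4 and Si2-N7 are about equally far along at the transition state of the hydrogen member, and Si2-O4 and Si2-N7 are about equally far along at the transition state of the methoxymethyl member. Member against member, the two members are about the same in the share of its change in bond order that Si2-O4 has made, the share of its change in bond order that Si2-N7 has made, the charge on Si2, the charge on N7 and the charge on O4, all at the transition state.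

Where does the saddle point stand between reactant and product? The transition state is central in both members.

And where does the step end? The reaction energy in electronic energy between the separate, relaxed molecules of the two sides at ωB97M-V/def2-TZVP//B3LYP-D3(BJ)/def2-SVP in the gas phase for the hydrogen member, 8.2 kcal/mol, is lower than that for the methoxymethyl member, 9.6 kcal/mol.

Last comes the method that gave the geometries. The barrier in electronic energy above the reactant at its lowest located minimum at B3LYP-D3(BJ)/def2-SVP in the gas phase for the hydrogen member, 38.8 kcal/mol, is lower than that for the methoxymethyl member, 39.9 kcal/mol.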